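`C=N[N@+:9]1(C)[N-:7][N:8]1C`

Let us start at the board with the bonds: N9-N8 breaks, and N7-N8 rises to a double bond. That is the whole list of changes, and we read it straight off the two drawings.

The reactant is `C=N[N@+:9]1(C)[N-:7][N:8]1C`. Here N9, N7 and N8 make up a three-membered ring. N9 carries a formal positive charge, a methyl group and the nitrogen of the methylene imine arm. N7 carries the formal negative charge and has only its two ring neighbours. N8 bears the other methyl group. The product is `C=N[N:9](C)/[N:7]=[N:8]/C`, an open chain. N9 keeps its methyl group and its imine arm, it is still bonded to N7, and both formal charges are gone. So the ring opens at one edge, and the atoms N9, N7 and N8 end up in a row.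

All three stationary points, the saddle point and the minima on its two sides, were optimised at B3LYP-D3(BJ)/def2-SVP, and each other level is a single point on those structures.

What do we want to know? How high is the barrier for opening this ring? And how far does that number differ among the levels we have for this one saddle point?

Before any energy goes on the board we fix our convention: what follows is electronic energy at B3LYP-D3(BJ)/def2-SVP in the gas phase wherever nothing else is named, with each barrier counted from the minimum at the reactant end of the path.

For the opening of the ring the calculation gives a barrier of 5.8 kcal/mol in electronic energy above the minimum at the reactant end of the path at B3LYP-D3(BJ)/def2-SVP in the gas phase.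

Next we take the level whose name differs only in the dispersion term, and there we find a barrier of 5.4 kcal/mol in electronic energy above the minimum at the reactant end of the path at B3LYP/def2-SVP//B3LYP-D3(BJ)/def2-SVP in the gas phase.

The remaining level comes out with a barrier of 9.4 kcal/mol in electronic energy above the minimum at the reactant end of the path at ωB97M-V/def2-TZVP//B3LYP-D3(BJ)/def2-SVP in the gas phase.

Now the reaction energies, in the same order of levels. At the geometry's own level we have a reaction energy of -78.8 kcal/mol in electronic energy between the minima at the two ends of the path at B3LYP-D3(BJ)/def2-SVP in the gas phase. The second entry is a reaction energy of -80.3 kcal/mol in electronic energy between the minima at the two ends of the path at B3LYP/def2-SVP//B3LYP-D3(BJ)/def2-SVP in the gas phase. The third is a reaction energy of -72.1 kcal/mol in electronic energy between the minima at the two ends of the path at ωB97M-V/def2-TZVP//B3LYP-D3(BJ)/def2-SVP in the gas phase.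

Only now do we write the shifts of the barrier against the geometry's own level. Going from B3LYP-D3(BJ)/def2-SVP to B3LYP/def2-SVP//B3LYP-D3(BJ)/def2-SVP, in electronic energy in the gas phase, moves the barrier, counted from the minimum at the reactant end of the path, by 0.4 kcal/mol, which counts as about the same. Going from B3LYP-D3(BJ)/def2-SVP to ωB97M-V/def2-TZVP//B3LYP-D3(BJ)/def2-SVP, in electronic energy in the gas phase, raises the barrier, counted from the minimum at the reactant end of the path, by 3.5 kcal/mol.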